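Before any number is trusted, what do the drawn structures alone say? The first molecule, `C[C:2]#[N+:3][O-:7]`, is a chain of three reacting atoms: C2 bears a methyl group and is triply bonded to N3, N3 carries a formal positive charge, and O7 at the end carries a formal negative one. The second, `O=C1C=CC(=O)[CH:4]=[C:8]1Cl`, is a six-membered ring with two carbonyl groups and two carbon-carbon double bonds. The double bond that reacts is C8-C4. C8 bears the chlorine atom and sits next to one carbonyl carbon; C4 bears a hydrogen atom and sits next to the other carbonyl carbon.

What has to happen to reach `C[C:2]1=[N:3][O:7][C@H:4]2C(=O)C=CC(=O)[C@@:8]12Cl`? C2-C8 forms and O7-C4 forms. C2-N3 drops to a double bond, and C8-C4 drops to a single bond. In the product the chlorine-bearing C8 is joined to the methyl-bearing C2, while the oxygen O7 is joined to C4. At the saddle point the reacting atoms form a ring of five atoms.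

How high is the barrier, and how does the number depend on the level that is asked? A convention has to be fixed before that question can be put: what follows is electronic energy at B3LYP-D3(BJ)/def2-SVP in the gas phase wherever nothing else is named, with each barrier counted from the separated molecules. The saddle point and the minima on both sides were optimised at that level, and every other level is a single point on those structures.

What does the geometry's own level say? The answer is a 5.8 kcal/mol barrier in electronic energy above the separated molecules at B3LYP-D3(BJ)/def2-SVP in the gas phase. What does the other basis set with the same functional and correction say? There the saddle point has a 4.8 kcal/mol barrier in electronic energy above the separated molecules at B3LYP-D3(BJ)/6-31G(d)//B3LYP-D3(BJ)/def2-SVP in the gas phase. And the next basis set in that family? It yields a 9.7 kcal/mol barrier in electronic energy above the separated molecules at B3LYP-D3(BJ)/def2-TZVP//B3LYP-D3(BJ)/def2-SVP in the gas phase. Next come the two levels whose names lack the correction term. One of them returns a 15.2 kcal/mol barrier in electronic energy above the separated molecules at B3LYP/def2-SVP//B3LYP-D3(BJ)/def2-SVP in the gas phase. The other returns a 14.2 kcal/mol barrier in electronic energy above the separated molecules at B3LYP/6-31G(d)//B3LYP-D3(BJ)/def2-SVP in the gas phase. The remaining level stands alone by name, with a 10.4 kcal/mol barrier in electronic energy above the separated molecules at ωB97M-V/def2-TZVP//B3LYP-D3(BJ)/def2-SVP in the gas phase.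

What is released once the ring has closed? At the geometry's own level the calculation finds a reaction energy of -31.8 kcal/mol in electronic energy between the separate, relaxed molecules of the two sides at B3LYP-D3(BJ)/def2-SVP in the gas phase. The level that stands alone by name has a reaction energy of -38.5 kcal/mol in electronic energy between the separate, relaxed molecules of the two sides at ωB97M-V/def2-TZVP//B3LYP-D3(BJ)/def2-SVP in the gas phase.

How far is each barrier from that of the geometry's own level? In the same order of levels, going from B3LYP-D3(BJ)/def2-SVP to B3LYP-D3(BJ)/6-31G(d)//B3LYP-D3(BJ)/def2-SVP, in electronic energy in the gas phase, lowers the barrier, counted from the separated molecules, by 1.1 kcal/mol. Going from B3LYP-D3(BJ)/def2-SVP to B3LYP-D3(BJ)/def2-TZVP//B3LYP-D3(BJ)/def2-SVP, in electronic energy in the gas phase, raises the barrier, counted from the separated molecules, by 3.9 kcal/mol. Going from B3LYP-D3(BJ)/def2-SVP to B3LYP/def2-SVP//B3LYP-D3(BJ)/def2-SVP, in electronic energy in the gas phase, raises the barrier, counted from the separated molecules, by 9.4 kcal/mol. Going from B3LYP-D3(BJ)/def2-SVP to B3LYP/6-31G(d)//B3LYP-D3(BJ)/def2-SVP, in electronic energy in the gas phase, raises the barrier, counted from the separated molecules, by 8.3 kcal/mol. Going from B3LYP-D3(BJ)/def2-SVP to ωB97M-V/def2-TZVP//B3LYP-D3(BJ)/def2-SVP, in electronic energy in the gas phase, raises the barrier, counted from the separated molecules, by 4.5 kcal/mol.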